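I begin with what the forecaster could see: the structures, the bonds that change, the level, the medium and what was asked. It could see no number of the calculation. I put the step down as drawn: `[c:2]1([cH:5][c:4]([O:10][C:9](C)([CH:3]=[CH2:8])C)c(Br)cc1/C=C/C(c1ccc(cc1)OCc1ccccc1)=O)OC>>BrC1=CC(=[C:2]([C@@H:5]([C:4]1=[O:10])[CH2:8][CH:3]=[C:9](C)C)OC)/C=C/C(=O)c1ccc(cc1)OCc1ccccc1`

In kind, the step is a Claisen shift of an allyl aryl ether.

I read the drawing now. O10 sits on the ring carbon C4 and links it to C9. C9 bears two methyl groups and C3. C3 is double-bonded to the terminal carbon C8. C5 is the ring carbon next to C4, and it carries a hydrogen. C2, on the other side of C5, bears the methoxy group. I commit to the changes as drawn. C8-C5 forms. C9-O10 breaks. O10-C4 becomes double. C3-C9 becomes double. C8-C3 becomes a single bond. C4-C5 and C5-C2 each drop to a single bond.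

Now the forecaster's reasoning. The forecaster reasoned that losing the benzene ring should make the step costly. It reasoned that several features should reduce that cost. The forecaster expected the two methyl groups on C9 to weaken C9-O10. It expected them to stabilise a partial positive charge on that carbon. The methoxy group on C2 should add electron density at C5. The forecaster thought the bromine should push the allyl group towards C5. From these points the forecaster concluded with one figure for the barrier.

The forecaster pictured a dissociative transition state. It reasoned that the tertiary carbon C9 should let go early. It expected C9-O10 to be strongly stretched there. It reasoned that C8-C5 should be long there too, since bond formation should fall behind cleavage. The forecaster argued that the methyl groups should favour late bond formation at C5.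

I turn to the calculation.

The origin of both energies and geometries is a neural network potential, OrbMol v2.

The measure is gas-phase electronic energy, from the path's first minimum, unless noted.

I take the height of the saddle point first. The computation finds a 31.7 kcal/mol barrier. The blind guess of 32.0 kcal/mol for the barrier turned out 0.3 kcal/mol too high. One starting conformer underlies the barrier.

For the step as a whole I note a reaction energy that comes to 7.1 kcal/mol between the two end minima.

Next I look at the bonds in the saddle-point picture. The bond orders are Wiberg's, computed with GFN2-xTB. The two drawn changes appear as C8-C5 with a bond order of 0.31 in the transition structure and C9-O10 with a bond order of 0.23. In the ring I find C4-C5 with a bond order of 1.17 and C5-C2 with a bond order of 1.26. At the oxygen I find O10-C4 with a bond order of 1.48. The allyl carbons show C3-C9 with a bond order of 1.40 and C8-C3 with a bond order of 1.50.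

Now the distances, one bond at a time. I start with the bond that breaks. The reactant has C9-O10 measuring 1.46 Å at the path's reactant end. The saddle point has C9-O10 measuring 2.18 Å at the saddle. The guess of 2.35 Å for C9-O10 lay 0.17 Å too long.

The new bond comes last. The optimised product has C8-C5 measuring 1.57 Å at the path's end. The saddle point shows C8-C5 measuring 2.22 Å at the transition state. The forecast of 2.55 Å for C8-C5 ended up 0.33 Å too long. The potential aims to copy ωB97M-V in def2-TZVPD. A shift fitted to DFT on related steps lowered the energy of the saddle point by three tenths of a kcal/mol.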